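`CC(=O)OC[CH:2]=[O+:1][BH3-:7]`

In the reactant, C2 carries one hydrogen and a methylene group whose oxygen belongs to an acetate ester, and C2 is double-bonded to O1; O1 bears a formal positive charge and is bonded to B7, which bears a formal negative charge and three hydrogens, H7 among them: `CC(=O)OC[CH:2]=[O+:1][BH3-:7]>>CC(=O)OC[CH2:2][O:1][BH2:7]`. The step drawn here, read from left to right, is a hydride shift from boron to carbon in the Lewis adduct of a borane and a carbonyl compound. The B7-H7 bond breaks and H7 passes to C2, where the new H7-C2 bond forms. The C2-O1 bond drops to a single bond. In the product, C2 holds two hydrogens, the former H7 and the one drawn on it in the reactant, and stands in a two-carbon chain between the ester oxygen and O1. The product is a neutral alkoxyborane as drawn, with two hydrogens on B7. Nothing was optimised in a solvent model: the gas-phase geometries are kept, and the energy in such a model is computed on them as they are; all barriers rest on electronic energies from B3LYP-D3(BJ)/def2-SVP; a barrier is counted from the reactant at its lowest located minimum. For this step the calculation gives a barrier of 15.3 kcal/mol in the gas phase and of 17.7 kcal/mol in a conductor-like polarizable continuum model of acetonitrile, a shift of +2.4 kcal/mol with the change of medium. In the class as counted, 257 steps, the same change of medium shifts the barrier by +2.8 kcal/mol in the median, and by +2.0 kcal/mol to +3.4 kcal/mol in eight of ten; this step is one of the counted; it lies within that span. Should a further step of the class come up, its barrier in the gas phase plus 2.8 kcal/mol stands for the one in the conductor-like model of acetonitrile; the margin on that is 0.8 kcal/mol, the span's greatest distance from the median; what the margin covers is the shift's spread among the counted steps, not a model's error. Worked through for this step, 15.3 kcal/mol plus 2.8 kcal/mol equals 18.1 kcal/mol; in the conductor-like model of acetonitrile the calculation finds 17.7 kcal/mol, a distance of 0.4 kcal/mol, inside the margin; without the 2.8 kcal/mol of the rule the gap is 2.4 kcal/mol.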